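Student: If I know the median barrier of a class of reactions, how near does that bring me to the barrier of one reaction in it?

How far can a class's median stand in for one of its members? Let us take a case and walk through it, beginning with the drawings and leaving the energies for later.

The reactant is `Cc1ccc(O)[nH]1`, written with labels as `C[c:8]1[nH][c:7](O)[cH:2][cH:6]1`. It is a ring of five atoms: one nitrogen and four carbons. C8 carries a methyl group, C7 carries a hydroxyl group, and both are bonded to the ring nitrogen. C2 and C6 are the two remaining ring carbons, joined to one another, with C2 next to C7 and C6 next to C8.

The product is `CC12C=CC1(O)N2`, with labels `C[C:8]12N[C:7]1(O)[CH:2]=[CH:6]2`. Here C7-C8 is a new bond that runs across the old ring. C7 and C8 were already bridged by the nitrogen, so on one side of the new bond lies a ring of three atoms holding the nitrogen, and on the other side a ring of four carbons, C7, C2, C6 and C8. In the drawing of the product the one remaining double bond stands between C2 and C6. No bond breaks; one bond forms.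

To which class does this belong, and over which reactions are its numbers counted?

The members of the class share this much: C7-C8 forms, and C7-C2 and C2-C6 and C8-C6 change their bond order, from one reactant molecule, in the RGD1 data set, computed anew at B3LYP-D3(BJ)/def2-SVP. Nothing else is shared by rule. The numbers of the class are counted over the 37 reactions of this class from the RGD1 data set that we have computed anew, each with a path of our own that joins its two ends.

Before we use the class for anything, we need to fix what an energy means in what I say: barriers are counted from the minimum at the reactant end of the path; unless something else is named they are given in electronic energy, in the gas phase, at ωB97M-V/def2-TZVP//B3LYP-D3(BJ)/def2-SVP.

Now, how close does such a card come for its own members? The test is to hide one reaction and let the others speak for it. Done that way, the calculations yield a mean absolute error of 6.6 kcal/mol for the card's own estimate of the barrier in electronic energy (the median of the other members), each member left out in turn. As a count, for 16% of the members the left-out estimate lies within two kcal/mol of the calculated barrier.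

With that in mind, where does the class lie? Its middle is a median barrier of the class of 84.2 kcal/mol in electronic energy above the minimum at the reactant end of the path. The spread around it is marked by a 10th-percentile barrier of the class of 80.1 kcal/mol and by a 90th-percentile barrier of the class of 96.4 kcal/mol. The median is not this reaction's barrier; it is the anchor from which we start.

What does the card say for our ring closure, and how did that turn out? Here the class card's estimate of 83.5 kcal/mol for the barrier in electronic energy above the minimum at the reactant end of the path at ωB97M-V/def2-TZVP//B3LYP-D3(BJ)/def2-SVP in the gas phase, made without this reaction, came out 12.3 kcal/mol too low.

The reaction's own saddle point was then located, and for it the calculation finds a barrier of 95.8 kcal/mol in electronic energy above the minimum at the reactant end of the path at ωB97M-V/def2-TZVP//B3LYP-D3(BJ)/def2-SVP in the gas phase. Between the two ends of the path stands a reaction energy of 73.1 kcal/mol in electronic energy between the minima at the two ends of the path at ωB97M-V/def2-TZVP//B3LYP-D3(BJ)/def2-SVP in the gas phase, which you can set beside a median reaction energy of the class of 66.3 kcal/mol in electronic energy. On where the saddle point lies along the path, the transition state is central.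

Can the same card tell us something about geometry? The bond to ask about is C7-C8. The class has a median C7-C8 length of 1.88 Å at the transition states of the class. For our case, the class card's estimate of 1.89 Å for C7-C8 at the transition state, made without this reaction, came out 0.04 Å too long. The optimised saddle point itself has C7-C8 measuring 1.85 Å at the transition state.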